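Picture what the forecaster had on the desk, and what it lacked. It had the two drawn structures, the reactant `c1ccc([CH2:1]/[CH:8]=[CH:6]\[CH:5]=[CH2:9])cc1` and the product `c1ccc(/[CH:1]=[CH:8]\[CH:6]=[CH:5]/[CH3:9])cc1`, and the list of bonds that change. It had no energy, no distance and no bond order from any calculation. You can read the same drawing yourself. H1 sits on C1, the carbon that also carries the phenyl ring. From C1 the chain runs through C8, C6 and C5 to the methylene end C9. H1-C1 breaks and H1-C9 forms. In the drawing C1-C8 rises to a double bond, and so does C6-C5. C8-C6 drops to a single bond, and C5-C9 does the same. In the product the phenyl ring is attached directly to a doubly bonded carbon; in the reactant a saturated carbon stands between ring and diene.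

How did the reasoning go from there? The forecaster pictured a hydrogen passing from one end of the five-carbon chain to the other in one pericyclic event, with no intermediate expected. It reasoned that the phenyl group would weaken the breaking bond, since radical-like character growing on the benzylic carbon could spread into the ring. It thought that the product would be stabilised by the new conjugation of ring and diene. Both effects, the forecaster argued, should bring the barrier below the one it assumed for the plain parent hydrogen shift. On the geometry, the forecaster judged that shifts of this kind would be nearly symmetric, with the hydrogen expected roughly midway between the two end carbons and both partial bonds stretched. It expected the breaking bond to be the slightly shorter of the two, because it thought that the release of energy would push the saddle point a little toward the reactant. Its guess for the look of the transition state was central.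

Now to the calculation, geometry first. Where does the hydrogen start and where does it end? The optimised path begins with H1-C1 at 1.10 Å at the reactant end of the path and closes with H1-C9 at 1.10 Å at the product end of the path. At the saddle point the forming contact appears as H1-C9 at 1.44 Å at the transition state. The forecast of 1.47 Å for H1-C9 was 0.03 Å too long, which counts as a hit. The bond being given up stands as H1-C1 at 1.45 Å. On that second distance, the forecast of 1.42 Å for H1-C1 was 0.03 Å too short, which counts as a hit.

How far has each bond come? A word on terms: by bond order is meant the Wiberg bond order in the IAO basis, by charge the IAO charge, at B3LYP-D3(BJ)/def2-SVP. The hydrogen is held by a bond order of 0.46 for H1-C9 at the transition state and a bond order of 0.44 for H1-C1. Counted as progress, H1-C9 has made 48% of its change in bond order, and H1-C1 has made 52% of its change in bond order. The carbon chain shows a bond order of 1.31 for C1-C8 and a bond order of 1.51 for C8-C6, then a bond order of 1.40 for C6-C5 and a bond order of 1.42 for C5-C9. As to where on the path this saddle point lies, the blind forecast that the transition state would be central holds: this is a central transition state.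

What remains is the height. Before any energy you need the convention: energies are given in electronic energy at ωB97M-V/def2-TZVP//B3LYP-D3(BJ)/def2-SVP in the gas phase, unless something else is named, and a barrier is counted from the reactant at its lowest located minimum. For the two ends the computation returns a reaction energy in electronic energy between the separate, relaxed molecules of the two sides at ωB97M-V/def2-TZVP//B3LYP-D3(BJ)/def2-SVP in the gas phase that comes to -2.5 kcal/mol. The climb itself comes out as a 37.8 kcal/mol barrier in electronic energy above the reactant at its lowest located minimum at ωB97M-V/def2-TZVP//B3LYP-D3(BJ)/def2-SVP in the gas phase. The blind forecast of 33.0 kcal/mol for the barrier in electronic energy above the reactant at its lowest located minimum at ωB97M-V/def2-TZVP//B3LYP-D3(BJ)/def2-SVP in the gas phase was 4.8 kcal/mol too low.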